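The question is what "the barrier" of this one saddle point means, given that it can be quoted as several different numbers. The step as drawn is `CS/[CH:5]=[CH:9]/[CH:4]=[CH2:6].c1cncc(C[CH:2]=[O:1])c1>>CS[C@H:5]1[CH:9]=[CH:4][CH2:6][C@@H:2](Cc2cccnc2)[O:1]1`. The diene chain runs through C5, C9, C4 and C6. A methylthio group sits on C5 at one end of that chain, and C6 at the other end is a methylene end. The aldehyde group of the partner molecule holds C2 and O1, and C2 carries a methylene group that leads on to a pyridine ring.

As drawn, from left to right, this step is a hetero-Diels-Alder reaction of a diene with a heterodienophile.

Two bonds form: C6-C2 and C5-O1. C2-O1 drops to a single bond, C6-C4 drops to a single bond, C9-C5 drops to a single bond, and C4-C9 rises to a double bond. At the endo transition state, the reacting atoms form a ring of six atoms.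

How high is this saddle point, and above what? How far does the number move when the method changes? A convention comes in here: energies are given in electronic energy at ωB97M-V/def2-TZVP//B3LYP-D3(BJ)/def2-SVP in the gas phase and a barrier is counted from the separated molecules, unless something else is named. On this convention the calculation gives a barrier of 17.0 kcal/mol in electronic energy above the separated molecules at ωB97M-V/def2-TZVP//B3LYP-D3(BJ)/def2-SVP in the gas phase.

The starting point is the next matter. The two partners also form a complex, and that minimum is a zero of its own. The same saddle point then carries a barrier of 21.7 kcal/mol in electronic energy above the complex of the two partners at ωB97M-V/def2-TZVP//B3LYP-D3(BJ)/def2-SVP in the gas phase. How far apart do the two zeros lie with the method of the geometries? Counted from the complex of the two partners the barrier in electronic energy at B3LYP-D3(BJ)/def2-SVP in the gas phase is 7.7 kcal/mol higher than counted from the separated molecules. One caution: in a basis of this size each partner borrows the other's basis functions once the two are close, which lowers the complex and the transition state by a few kcal/mol against the separated molecules (basis-set superposition).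

The second matter is the method, with every geometry left untouched. What does each method give for the same structures? With the saddle point and the minima on both sides kept as optimised at B3LYP-D3(BJ)/def2-SVP, the barrier in electronic energy above the separated molecules in the gas phase comes to 9.9 kcal/mol at B3LYP-D3(BJ)/def2-SVP, 13.8 kcal/mol at M06-2X/6-31G(d), 15.2 kcal/mol at ωB97X-D/6-311+G(d,p) and 17.0 kcal/mol at ωB97M-V/def2-TZVP. Set against the method of the geometries, going from B3LYP-D3(BJ)/def2-SVP to M06-2X/6-31G(d)//B3LYP-D3(BJ)/def2-SVP, in electronic energy in the gas phase, raises the barrier, counted from the separated molecules, by 3.9 kcal/mol. In the same comparison, going from B3LYP-D3(BJ)/def2-SVP to ωB97X-D/6-311+G(d,p)//B3LYP-D3(BJ)/def2-SVP, in electronic energy in the gas phase, raises the barrier, counted from the separated molecules, by 5.3 kcal/mol.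

Where does the step lead? The step shows a reaction energy of -17.1 kcal/mol in electronic energy between the minima at the two ends of the path at B3LYP-D3(BJ)/def2-SVP in the gas phase. The path ends with a reaction energy of -19.5 kcal/mol in electronic energy between the minima at the two ends of the path at ωB97M-V/def2-TZVP//B3LYP-D3(BJ)/def2-SVP in the gas phase.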